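Start at the reactant end of the path, with two separate molecules on the page: `c1ccc([N+:7](=[CH2:5])[O-:1])cc1` and `N#C/[CH:9]=[CH:4]\C#N`. In the nitrone, N7 carries a phenyl ring, a double bond to the methylene carbon C5 and a single bond to O1. N7 bears the positive formal charge and O1 the negative one. In the alkene, C9 and C4 are joined by a double bond, and each of these two carbons holds one hydrogen and one cyano group. Now read the other side of the drawing: `N#C[C@@H:9]1[CH2:5][N:7](c2ccccc2)[O:1][C@@H:4]1C#N`. As drawn, from left to right, this step is a 1,3-dipolar cycloaddition of a nitrone to an alkene.

The product holds a five-membered ring with nitrogen and oxygen as neighbours. Go round it by labels and you pass O1, N7, C5, C9 and C4. Two bonds form, C5-C9 and O1-C4. C5-N7 drops to a single bond, and C9-C4 drops to a single bond as well. N7 keeps its phenyl ring and stays bonded to O1, and both formal charges are gone from the drawing. Each cyano group stays on its carbon. The transition state in this calculation has the exo shape.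

Someone planning to make this ring wants to know how the energy runs along the way. Here the level is B3LYP-D3(BJ)/def2-SVP in the gas phase, energies are told in electronic energy and a barrier is measured from the complex of the two partners, save where something else is named. The bond orders are of Wiberg's kind, in the IAO basis and the charges are IAO charges.

Watch the atom pairs C5-C9 and O1-C4 on the climb: at 49% of the stretch of the path in which the bonds change, the electronic energy at B3LYP-D3(BJ)/def2-SVP in the gas phase is 11.7 kcal/mol above the complex of the two partners, with C5-C9 at 2.17 Å (bond order 0.37), O1-C4 at 2.13 Å (0.32).

Where does the transition state lie? The transition state comes at 53% of the stretch of the path in which the bonds change.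

How high is the top of the climb? The climb comes out as an 11.9 kcal/mol barrier at B3LYP-D3(BJ)/def2-SVP in the gas phase, in electronic energy, above the complex of the two partners. Right beside it stands a 14.7 kcal/mol barrier at ωB97M-V/def2-TZVP//B3LYP-D3(BJ)/def2-SVP in the gas phase, in electronic energy, above the complex of the two partners.

How far have the two forming bonds come at the transition state? At the transition state the two forming bonds stand, on average, at 40% of their change in bond order; under 40% counts as early and over 60% as late, so it is central; the per cent of the stretch measures something else, the place on the way. The path has a single stage.

On the other side of the top, the same pairs, C5-C9 and O1-C4, come back into view: at 97% of the stretch of the path in which the bonds change, the electronic energy at B3LYP-D3(BJ)/def2-SVP in the gas phase is 9.8 kcal/mol below the complex of the two partners, with C5-C9 at 1.60 Å (bond order 0.91), O1-C4 at 1.60 Å (0.84).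

At 97% of that stretch the path is not yet at its end: the energy there lies 5.9 kcal/mol above the minimum at the product end of the path. The calculation gives a -15.7 kcal/mol reaction energy at B3LYP-D3(BJ)/def2-SVP in the gas phase, in electronic energy, between the minima at the two ends of the path.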